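`CCC[C:2]#[N+:9][S-:5].CO[C:1](C)=[CH2:7]`

The bonds to be made are C2-C7 and S5-C1, and the bonds to be reduced in order are C2-N9 and C7-C1, in the reaction `CCC[C:2]#[N+:9][S-:5].CO[C:1](C)=[CH2:7]>>CCC[C:2]1=[N:9][S:5][C@@:1](C)(OC)[CH2:7]1`. As drawn, from left to right, this step is a 1,3-dipolar cycloaddition of a nitrile sulfide to an alkene. The nitrile sulfide is a chain of three heavy atoms, C2, N9 and S5. C2 carries a propyl group and is triply bonded to N9; N9 bears a formal positive charge, and S5, at the end of the chain, bears a formal negative charge. The alkene has its double bond between C1 and C7. C1 carries a methoxy group, attached through oxygen, and a methyl group, and it has no hydrogen. C7 is a methylene end with two hydrogens. As drawn, the sulfur end of the nitrile sulfide pairs with the carbon that bears the oxygen, and the carbon end pairs with the methylene end: S5-C1 forms and C2-C7 forms. No bond breaks. C2-N9 drops to a double bond, and C7-C1 drops to a single bond. N9 gains no bond to either alkene carbon. The product holds a new five-membered ring of C2, N9, S5, C1 and C7, and it carries no formal charges. C2 now bears the propyl group, C7 and a double bond to N9. C1 is now a stereocentre with S5, C7, the methyl group and the methoxy group around it, drawn as a single configuration. Both barriers count from the separated molecules, at B3LYP-D3(BJ)/def2-SVP in the gas phase, with geometries and harmonic frequencies of that level; in this class two molecules meet at the saddle point. The energy that vibrations keep at absolute zero, the zero-point energy, differs between starting point and saddle point: that difference is added. A correction of +0.6 kcal/mol leads from 5.6 kcal/mol in electronic energy to 6.2 kcal/mol with zero-point energy. 491 reactions of the class are counted: their median correction is +1.0 kcal/mol, and four of five run from +0.7 kcal/mol to +1.3 kcal/mol. What to try on a further reaction of the class: add 1.0 kcal/mol, allow a margin of 0.3 kcal/mol; at least four cases in five stayed inside that. Here: 5.6 kcal/mol plus 1.0 kcal/mol makes 6.6 kcal/mol, against 6.2 kcal/mol computed: 0.4 kcal/mol apart, outside the margin.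

How often such an estimate holds was counted on some computed cases of the class; for further cases it may hold less often.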